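The bonds that have to be made and broken carry their atom labels in `N#Cc1ccc[c:4]([C:8](=O)[N:9]=[N+:6]=[N-:1])c1>>N#Cc1ccc[c:4]([N:9]=[C:8]=O)c1.[N:6]#[N:1]`. As drawn, from left to right, this step is a Curtius rearrangement. One bond forms, C4-N9, and two break, C4-C8 and N9-N6. The reactant is an acyl azide, meta-cyanobenzoyl azide: a six-membered benzene ring bears a cyano group and, meta to it at the ring carbon C4, the carbonyl carbon C8. Besides C4, C8 has two neighbours, a doubly bonded oxygen and N9, which opens the chain of three nitrogens N9, N6 and N1. That chain is drawn with double bonds N9-N6 and N6-N1, a formal positive charge on N6 and a formal negative charge on N1. The product side holds two molecules. One is dinitrogen, made of N6 and N1 with a triple bond between them and with neither atom charged. The other is meta-cyanophenyl isocyanate, where C4 passes from C8 to N9 and the ring carries nitrogen directly. C8-N9 rises to a double bond. C8 now has two neighbours, N9 and oxygen, each joined to it by a double bond. N9 has C4 and C8 as its neighbours and bears no formal charge on either side.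

The energies are electronic, in the gas phase; one set of geometries, optimised at B3LYP-D3(BJ)/def2-SVP, serves both levels; each reaction energy is taken between the separate, relaxed molecules of the two sides. At B3LYP-D3(BJ)/def2-SVP this step's reaction energy is -44.2 kcal/mol; at B3LYP-D3(BJ)/def2-TZVP it is -49.0 kcal/mol: a shift of -4.8 kcal/mol. Over 224 counted steps of this class, the median shift is -4.8 kcal/mol, with eight of ten between -5.4 kcal/mol and -4.5 kcal/mol; this step is among those counted and lies inside that span. For a further step of this class, the reaction energy at B3LYP-D3(BJ)/def2-TZVP is estimated as the one at B3LYP-D3(BJ)/def2-SVP less 4.8 kcal/mol, with a margin of 0.6 kcal/mol, as far as that span reaches from the median; the margin tells how well the one level can stand in for the other in this class, not how accurate either is. On this step -44.2 kcal/mol less 4.8 kcal/mol gives -49.0 kcal/mol, which is the value computed at B3LYP-D3(BJ)/def2-TZVP to the tenth.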